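What can be trusted before any number appears? Only the drawing: `o1c2ccccc2nc1-c1ccccc1-c1ccc(cc1)[CH:9]=[O:6].C1(C)=C(N([C:7]N1C)C)C.CO>>c1cc([C@@H:9]([c:7]2n(c(c(C)[n+]2C)C)C)[O-:6])ccc1-c1ccccc1-c1oc2ccccc2n1.CO`. C9 is the carbon of an aldehyde group, double-bonded to O6 and bearing one hydrogen. It sits on a benzene ring, and the para position of that ring carries a second benzene ring, which has a benzoxazole group at its ortho position. C7 is the carbene carbon of the tetramethylimidazolylidene. Two ring nitrogens flank it, each with a methyl group, and the two remaining ring carbons bear methyl groups as well. The methanol appears on both sides of the arrow, and none of its atoms bears a label. As drawn, the step is an addition of an N-heterocyclic carbene to an aldehyde, with methanol beside the oxygen.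

What has to change? C9-C7 forms, and O6-C9 falls to a single bond. The product as drawn has a formal negative charge on O6 and a formal positive charge on a ring nitrogen. The drawing gives no distances, however. How close are C7 and C9 in the transition state, and how much of each bond's character is present there? Both questions need a definition before they can be answered: the Wiberg bond orders stem from GFN2-xTB.

The calculation places C9-C7 at 2.19 Å in the transition structure. The same structure has a C9-C7 bond order of 0.32 and an O6-C9 bond order of 1.61. What does that distance stand against in the product? The optimised structure shows C9-C7 of length 1.53 Å at the path's product end.

Two things remain unknown: how large is the barrier, and where does the step finish? For the energies, gas-phase free energy (1 atm, 298 K, low modes treated after Grimme) is meant, counted from the reactant-side minimum; at the start of the path the molecules form one complex. OrbMol v2 (a neural network potential) gave both energies and geometries. The potential aims to copy ωB97M-V in def2-TZVPD. Each electronic energy carries a correction from a small network trained on related steps at the potential's target DFT level. The climb comes out as a barrier of 7.1 kcal/mol. For the balance of the step, the calculation gives a -6.9 kcal/mol reaction energy, between the minima at either end, with the products still together as one complex. The barrier is counted from one conformer and arrangement of the partners, and a lower one may exist. The drawing leaves out a hydrogen bond from a hydroxyl hydrogen of the methanol to O6, present at all three points. Thermal terms stem from the potential without the correction.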